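Bonds to make and break in this one, as drawn: `CO[C:8]1=[CH:3][C@@H:1](c2cccnc2)[C:2]1=O>>CO[C:8](/[CH:3]=[CH:1]/c1cccnc1)=[C:2]=O`. C2-C1 breaks, and that is the one bond lost outright. C2-C8 rises to a double bond, C3-C1 rises to a double bond, and C8-C3 drops to a single bond. Reading the left side: a four-membered ring of C1, C2, C3 and C8, with the carbonyl oxygen on C2, the methoxy group on C8 and the pyridine ring on C1. On the right the ring is gone: C2 is the central carbon of a ketene, bonded to C8 and the oxygen, C8 keeps the methoxy group, and C1 keeps the pyridine ring as an alkene carbon. The step drawn here, read from left to right, is an electrocyclic ring opening of a cyclobutenone to a vinylketene.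

The saddle point and the minima on both sides were optimised at B3LYP-D3(BJ)/def2-SVP, and every other level in these notes is a single point on those geometries. Open questions for later me: how high is the barrier at each level, what does the reaction energy come to at each, and how far does each single-point barrier lie from the number at the geometry's own level?

For the numbers, energies are given in electronic energy at B3LYP-D3(BJ)/def2-SVP in the gas phase, unless something else is named, and a barrier is counted from the minimum at the reactant end of the path. The calculation gives the step a barrier in electronic energy above the minimum at the reactant end of the path at B3LYP-D3(BJ)/def2-SVP in the gas phase that comes to 23.5 kcal/mol. Taking the single points one functional after another, the first in line has a barrier in electronic energy above the minimum at the reactant end of the path at B3LYP-D3(BJ)/def2-TZVP//B3LYP-D3(BJ)/def2-SVP in the gas phase that comes to 21.7 kcal/mol. The second functional comes next, one basis set after the other. Its first single point carries a barrier in electronic energy above the minimum at the reactant end of the path at M06-2X/6-311+G(d,p)//B3LYP-D3(BJ)/def2-SVP in the gas phase that comes to 28.0 kcal/mol. Its other single point carries a barrier in electronic energy above the minimum at the reactant end of the path at M06-2X/def2-TZVP//B3LYP-D3(BJ)/def2-SVP in the gas phase that comes to 27.7 kcal/mol.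

Now the two ends of the path, the intact ring on one side and the open chain on the other. In the calculation they are separated by a reaction energy of 6.7 kcal/mol in electronic energy between the minima at the two ends of the path at B3LYP-D3(BJ)/def2-SVP in the gas phase. Next comes a reaction energy of 4.6 kcal/mol in electronic energy between the minima at the two ends of the path at B3LYP-D3(BJ)/def2-TZVP//B3LYP-D3(BJ)/def2-SVP in the gas phase. The second functional brings a reaction energy of 9.0 kcal/mol in electronic energy between the minima at the two ends of the path at M06-2X/6-311+G(d,p)//B3LYP-D3(BJ)/def2-SVP in the gas phase. Its other basis set brings a reaction energy of 8.1 kcal/mol in electronic energy between the minima at the two ends of the path at M06-2X/def2-TZVP//B3LYP-D3(BJ)/def2-SVP in the gas phase.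

That leaves the shifts in the barrier, in the same order. Going from B3LYP-D3(BJ)/def2-SVP to B3LYP-D3(BJ)/def2-TZVP//B3LYP-D3(BJ)/def2-SVP, in electronic energy in the gas phase, lowers the barrier, counted from the minimum at the reactant end of the path, by 1.8 kcal/mol. For the second functional with its first basis set, going from B3LYP-D3(BJ)/def2-SVP to M06-2X/6-311+G(d,p)//B3LYP-D3(BJ)/def2-SVP, in electronic energy in the gas phase, raises the barrier, counted from the minimum at the reactant end of the path, by 4.4 kcal/mol. And with its other basis set, going from B3LYP-D3(BJ)/def2-SVP to M06-2X/def2-TZVP//B3LYP-D3(BJ)/def2-SVP, in electronic energy in the gas phase, raises the barrier, counted from the minimum at the reactant end of the path, by 4.2 kcal/mol.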